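`Br[C:6]#[N+:9][O-:1].CN(C)[C:7]#[N:4]`

Which bonds does the step drawn here make and lose, and how does it stand among the steps of its class? A bromine atom sits on C6 of the nitrile oxide `Br[C:6]#[N+:9][O-:1]`, and a dimethylamino group sits on C7 of the nitrile `CN(C)[C:7]#[N:4]`; the product drawn is `CN(C)[c:7]1[o:1][n:9][c:6](Br)[n:4]1`. The step drawn here, read from left to right, is a 1,3-dipolar cycloaddition of a nitrile oxide to a nitrile. In the nitrile oxide, C6 is triple-bonded to N9, which bears a positive formal charge and carries O1, which bears a negative one. In the nitrile, C7 is triple-bonded to N4. The product is a neutral ring of five atoms, in the order O1, N9, C6, N4, C7. Two bonds are new on the product side: C6-N4 forms, joining the carbon of the nitrile oxide to the nitrogen of the nitrile, and O1-C7 forms, joining the oxygen of the nitrile oxide to the carbon of the nitrile. The triple bonds between C6 and N9 and between N4 and C7 are gone; each of these atom pairs is joined by a double bond in the ring as drawn, and the formal charges on N9 and O1 are gone too. Electronic energies in the gas phase are used throughout; the geometries come from B3LYP-D3(BJ)/def2-SVP and stay the same at both levels; each reaction energy is taken between the separate, relaxed molecules of the two sides. At M06-2X/def2-TZVP this step's reaction energy is -71.3 kcal/mol; at ωB97M-V/def2-TZVP it is -75.6 kcal/mol, a shift of -4.3 kcal/mol. Over 66 counted steps of this class, the shift has a median of -3.9 kcal/mol, eight of ten from -4.5 kcal/mol to -2.7 kcal/mol; this step is among those counted and lies inside that span. As to a further step of the class, the reaction energy at ωB97M-V/def2-TZVP is estimated as the one at M06-2X/def2-TZVP less 3.9 kcal/mol, give or take 1.2 kcal/mol (how far that span reaches from its median); what the margin covers is the shift's spread among the counted steps, not the error of either level. This step by the rule: -71.3 kcal/mol less 3.9 kcal/mol comes to -75.2 kcal/mol; the value computed at ωB97M-V/def2-TZVP is -75.6 kcal/mol; the difference, 0.4 kcal/mol, is inside the margin.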